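The forecaster could see the two structures and the list of bonds that change. It could see no number from the calculation. The reaction as drawn is `COC(=O)[C:3]#[N+:2][S-:4].O=C(c1ccco1)[CH:1]=[CH2:7]>>COC(=O)[C:3]1=[N:2][S:4][C@@H:1](C(=O)c2ccco2)[CH2:7]1`.

As drawn, from left to right, this step is a 1,3-dipolar cycloaddition of a nitrile sulfide to an alkene. Partner A is `COC(=O)[C:3]#[N+:2][S-:4]`, which bears N2, C3 and S4, and partner B is `[CH2:7]=[CH:1]C(=O)c1ccco1`, which bears C1 and C7.

Read the drawing as a chemist would. Partner A is a short chain: the ester group sits on C3, C3 is triple-bonded to N2, and N2 carries S4 at the end. The drawing puts a formal plus on N2 and a formal minus on S4. Partner B has a ketone on C1, a furan ring on the far side of that ketone, and C7 as the open methylene end of the double bond. C3-C7 and S4-C1 form. The triple bond C3-N2 becomes a double bond, and C7-C1 drops to a single bond. The product is a five-membered ring that holds carbon, nitrogen and sulfur.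

The forecaster reasoned that the ketone on C1 would polarise the alkene and make C7 the natural partner for C3, which is probably mistaken, as polarity alone would pair the electrophilic C7 with the sulfur, the nucleophilic end of a nitrile sulfide. The forecaster thought that sulfur was large and soft, and that bonds to sulfur were long in any case. It concluded that the S4-C1 contact should stay far from its final length, while the C3-C7 contact should be more advanced. The forecaster judged the nitrile sulfide to be a high-energy, weakly bound dipole. It reasoned that a strongly exothermic addition would pass through an early transition state with both forming bonds still long. The forecaster judged that the cost of reaching the substituted carbon C1 would pull against what it took to be the good electronic match of the partners, and that this balance should set the barrier.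

Now for the calculation, where the path runs in one stage. Start with the carbon-carbon contact. The optimised path has C3-C7 measuring 1.52 Å at the product end of the path and C3-C7 measuring 2.25 Å at the transition state. The forecast of 2.15 Å for C3-C7 was 0.10 Å too short, which counts as a hit. The sulfur side shows S4-C1 measuring 1.88 Å at the product end of the path and S4-C1 measuring 2.92 Å at the transition state. On that contact, the forecast of 2.65 Å for S4-C1 was 0.27 Å too short.

Next come the bonds themselves; the bond orders are of Wiberg's kind, in the IAO basis and the charges are IAO charges, at B3LYP-D3(BJ)/def2-SVP. The two old bonds show C3-N2 with a bond order of 2.14 at the transition state and C7-C1 with a bond order of 1.66. The two new ones show C3-C7 with a bond order of 0.26 and S4-C1 with a bond order of 0.16. C3-C7 stands at 26% of its change in bond order, and S4-C1 stands at 17% of its change in bond order. The two forming bonds have made 21% of their change in bond order on average, with a synchronicity of 0.80 at the transition state. The blind forecast that the transition state would be early holds: the transition state is early.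

What does it cost to get the two molecules there? Energies are given in electronic energy at ωB97M-V/def2-TZVP//B3LYP-D3(BJ)/def2-SVP in the gas phase, unless something else is named, and a barrier is counted from the separated molecules. Reshaping the dipole takes 9.5 kcal/mol of electronic energy to distort partner A into its transition-state shape at B3LYP-D3(BJ)/def2-SVP in the gas phase. The alkene partner asks for 2.2 kcal/mol of electronic energy to distort partner B into its transition-state shape at B3LYP-D3(BJ)/def2-SVP in the gas phase. Against those bills stands an electronic interaction energy of -14.4 kcal/mol between the two distorted partners at the transition state at B3LYP-D3(BJ)/def2-SVP in the gas phase.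

The frontier orbitals come next, and the calculation places the HOMO of partner A at -6.5 eV at B3LYP-D3(BJ)/def2-SVP and the LUMO of partner A at -2.4 eV at B3LYP-D3(BJ)/def2-SVP. Beside them stand the HOMO of partner B at -6.8 eV at B3LYP-D3(BJ)/def2-SVP and the LUMO of partner B at -2.1 eV at B3LYP-D3(BJ)/def2-SVP. Which way can electrons run between the two? The gap from the HOMO of partner A to the LUMO of partner B at B3LYP-D3(BJ)/def2-SVP, 4.4 eV, and the gap from the HOMO of partner B to the LUMO of partner A at B3LYP-D3(BJ)/def2-SVP, 4.4 eV, are about the same. Partner A has given up 0.05 e of charge at the transition state, and partner B has taken up 0.05 e of charge at the transition state.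

For the step from start to finish, the computed figure is a -59.3 kcal/mol reaction energy in electronic energy between the separate, relaxed molecules of the two sides at ωB97M-V/def2-TZVP//B3LYP-D3(BJ)/def2-SVP in the gas phase. That leaves the height of the pass, and two heights are on offer. One is a 10.8 kcal/mol barrier in electronic energy above the complex of the two partners at ωB97M-V/def2-TZVP//B3LYP-D3(BJ)/def2-SVP in the gas phase. The other is a 1.9 kcal/mol barrier in electronic energy above the separated molecules at ωB97M-V/def2-TZVP//B3LYP-D3(BJ)/def2-SVP in the gas phase. The blind forecast of 12.0 kcal/mol for the barrier in electronic energy above the separated molecules at ωB97M-V/def2-TZVP//B3LYP-D3(BJ)/def2-SVP in the gas phase was 10.1 kcal/mol too high.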